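The forecaster saw the drawn structures, the bonds that change, the level and the medium. It saw no energy, no distance and no bond order. The reactant is `CC(O)[C-]=[NH2+]`, written with labels as `O[CH:5]([C-:7]=[NH2+:4])[CH3:3]`. C5 bears a hydroxyl group, the hydrogen H5, the methyl carbon C3 and the formally anionic carbon C7, which is joined to the formally cationic nitrogen N4. The products are methane, `C`, and `NC#CO`.

What must happen can be read from the drawings. C3-C5 breaks, C5-H5 breaks, and C3-H5 forms. The atoms C3, C5 and H5 make a ring of three at the transition state, and C7 and N4 lie outside that ring.

How high would the barrier be? The forecaster reasoned that a methane loss through a bridge of three centres should be costly, because strong sigma bonds break while the bridging hydrogen would be poorly bonded. It thought that a charge-separated reactant going to a neutral product with a new pi system should give a push. The forecaster argued that the hydroxyl group on C5 would steady positive character growing at that carbon as H5 leaves. It therefore expected a barrier under that of a plain alkane fragmentation.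

Where would H5 sit? The forecaster pictured the hydrogen roughly midway between the two carbons, with the new bond to C3 expected to be stretched and the old bond to C5 expected to be slightly longer still.

How far along would the saddle point lie? The forecaster judged that the carbon-carbon bond would be on its way to breaking while the triple bond would not yet be there, and it concluded that the position would be central.

Now the geometry of the optimised saddle point. The methyl carbon and the migrating hydrogen stand at a C3-H5 distance of 1.34 Å at the transition state. The forecast of 1.45 Å for C3-H5 was 0.11 Å too long, which counts as a hit.

On the side that H5 is leaving, the structure has a C5-H5 distance of 1.23 Å, against a C5-H5 distance of 1.11 Å at the reactant end of the path. For this second distance, the blind forecast of 1.50 Å for C5-H5 at the transition state was 0.27 Å too long.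

The third side of the ring is the carbon-carbon bond, and the calculation finds a C3-C5 distance of 2.16 Å.

What does the climb cost? A convention is needed here: energies are given in electronic energy at ωB97M-V/def2-TZVP//B3LYP-D3(BJ)/def2-SVP in the gas phase, unless something else is named, and a barrier is counted from the minimum at the reactant end of the path. The step has a 78.2 kcal/mol barrier in electronic energy above the minimum at the reactant end of the path at ωB97M-V/def2-TZVP//B3LYP-D3(BJ)/def2-SVP in the gas phase. On the height, the blind forecast of 52.0 kcal/mol for the barrier in electronic energy above the minimum at the reactant end of the path at ωB97M-V/def2-TZVP//B3LYP-D3(BJ)/def2-SVP in the gas phase was 26.2 kcal/mol too low.

What remains is the place of the saddle point along the change of the bonds. For what follows, by bond order is meant the Wiberg bond order in the IAO basis, by charge the IAO charge, at B3LYP-D3(BJ)/def2-SVP. C3-H5 stands at 39% of its change in bond order at the transition state, and C5-H5 stands at 40% of its change in bond order. C3-C5 stands at 58% of its change in bond order. The three forming and breaking bonds have made 46% of their change in bond order on average. Concerning the position, the blind forecast that the transition state would be central holds: this is a central transition state.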